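`COC(=O)[C:1]1=[C:4](c2ccccc2F)[N:2](C)[C:10](=[O:8])[C:3]1=[O:6]>>COC(=O)[C:1](/[C:4](c1ccccc1F)=[N:2]/C)=[C:3]=[O:6].[C-:10]#[O+:8]`

`COC(=O)[C:1]1=[C:4](c2ccccn2)[N:2](C)[C:10](=[O:8])[C:3]1=[O:6]>>COC(=O)[C:1](/[C:4](c1ccccn1)=[N:2]/C)=[C:3]=[O:6].[C-:10]#[O+:8]`

The pair shown is made of two reactions of a single class: each time, from left to right as drawn, a loss of carbon monoxide from a pyrrole-2,3-dione to an imidoylketene.

The single change between the two reactions is the group on C4: the 2-fluorophenyl member carries a 2-fluorophenyl group there, the 2-pyridyl member a 2-pyridyl group. Where the 2-fluorophenyl group has a fluorine-bearing ring carbon next to its point of attachment, the 2-pyridyl group has a ring nitrogen. The left-hand side of each reaction is a single molecule with a five-membered ring. That ring runs through C1, C4, N2, C10 and C3; C1 bears the methyl ester group, N2 a methyl group, and C10 and C3 bear the carbonyl oxygens O8 and O6. The right-hand side holds two molecules: an open-chain imidoylketene and carbon monoxide. N2-C10 breaks and C10-C3 breaks, so the ring is open and C10 with O8 is the separate molecule of carbon monoxide, in which C10-O8 rises to a triple bond. N2-C4 rises to a double bond, C1-C4 drops to a single bond, and C3-C1 rises to a double bond. No bond forms between atoms that are unbonded on the left-hand side. In both members the changed group stands on C4: a ring atom on the left-hand side, the carbon of the carbon-nitrogen double bond on the right-hand side. That places it on an atom whose bonds change, as C4 is an end of N2-C4 and of C1-C4, and next to N2, an end of the broken N2-C10.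

In the solvent model no structure is relaxed again: reactants and products stand as optimised in the gas phase; the level B3LYP-D3(BJ)/def2-SVP and electronic energy are common to the four reaction energies; one definition serves both members: right-hand side less left-hand side, taken between the separate, relaxed molecules of the two sides; a difference of 1.0 kcal/mol or less is too close to call; above that, the lower reaction energy is the more negative or less positive one.

In the gas phase the reaction energy of the 2-fluorophenyl member is 39.1 kcal/mol and that of the 2-pyridyl member 41.6 kcal/mol; the 2-fluorophenyl member's reaction energy is the lower of the two, by 2.5 kcal/mol.

In a conductor-like polarizable continuum model of toluene the 2-fluorophenyl member shows a reaction energy of 42.2 kcal/mol, the 2-pyridyl member one of 43.6 kcal/mol; the 2-fluorophenyl member's reaction energy is the lower of the two, by 1.4 kcal/mol.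

The difference, the 2-pyridyl member's reaction energy less the 2-fluorophenyl member's, is itself a reaction energy: that of a formal exchange, the 2-pyridyl member's reaction run forwards and the 2-fluorophenyl member's run backwards.

On going from the gas phase to the conductor-like model of toluene the reaction energy of the 2-fluorophenyl member shifts by +3.1 kcal/mol, the one of the 2-pyridyl member by +2.0 kcal/mol; that takes the difference from +2.5 kcal/mol to +1.4 kcal/mol: a change of 1.1 kcal/mol.

From 158 reactions of this class 252 pairs were formed and counted: one reaction energy shifts by 2.4 kcal/mol and a pair's difference by 0.4 kcal/mol (median sizes); in eight pairs out of ten the difference changes by 0.8 kcal/mol at most; 196 pairs can be ranked in the gas phase, and in the conductor-like model of toluene the ranking is unchanged in 182, reversed in none and lost, as too close, in 14; this pair is one of the pairs counted for the class.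

In the case of one more pair from this class, the difference in the gas phase serves as the estimate in the conductor-like model of toluene, to within 0.8 kcal/mol eight times out of ten; in 182 of the 196 ranked pairs the lower member stays the same; one reaction energy alone shifts by 2.4 kcal/mol in the median, at least double the 0.4 kcal/mol of a difference; the counts compare one setting with the other and give no verdict on the continuum model.

This pair: a change of 1.1 kcal/mol in the difference, outside the 0.8 kcal/mol that covers eight pairs in ten; and the 2-fluorophenyl member keeps the lower reaction energy from the gas phase to the conductor-like model of toluene.

How often such an estimate holds was counted on some computed cases of the class; for further cases it may hold less often.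

With the geometries unchanged, a better level, ωB97M-V/def2-TZVP, gives gas-phase reaction energies of +28.4 kcal/mol for the 2-fluorophenyl member and +30.1 kcal/mol for the 2-pyridyl member.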